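Frontier orbital energies open this case, and the two molecules need names: partner A is `[O-:9][O+:3]=[C:1](c1ccncc1)c1ccncc1`, which bears C1, O3 and O9, and partner B is `[NH3:5]`, which bears N5 and H5. For partner A the calculation places the HOMO of partner A at -6.7 eV at B3LYP-D3(BJ)/def2-SVP and the LUMO of partner A at -3.4 eV at B3LYP-D3(BJ)/def2-SVP. Partner B has the HOMO of partner B at -6.9 eV at B3LYP-D3(BJ)/def2-SVP and the LUMO of partner B at 1.4 eV at B3LYP-D3(BJ)/def2-SVP. Two pairings of filled and empty orbital are open across the partners. The gap from the HOMO of partner B to the LUMO of partner A at B3LYP-D3(BJ)/def2-SVP, 3.5 eV, is smaller than the gap from the HOMO of partner A to the LUMO of partner B at B3LYP-D3(BJ)/def2-SVP, 8.1 eV.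

The step as drawn is `c1cc([C:1](c2ccncc2)=[O+:3][O-:9])ccn1.[NH3:5]>>c1cc([C:1](c2ccncc2)([O:3][OH:9])[NH2:5])ccn1`. As drawn, from left to right, this step is an addition of an N-H bond across a carbonyl oxide. In partner A, C1 carries two pyridine rings, each attached through the ring carbon opposite the ring nitrogen, and a double bond to O3. O3 bears a positive formal charge and a single bond to O9, which bears a negative formal charge. Partner B is ammonia, and H5 is one of its three hydrogens. As drawn, C1-N5 forms, O9-H5 forms and N5-H5 breaks, while C1-O3 drops to a single bond. In the product, C1 carries both rings, the nitrogen and O3, and the former H5 sits on O9.

By bond order is meant the Wiberg bond order in the IAO basis, by charge the IAO charge, at B3LYP-D3(BJ)/def2-SVP. The drawing leaves several matters open. How far has each bond come at the saddle point, and how do the two bonds to H5 behave along the path? Which partner sends charge to the other, and what does it cost to bend each into shape?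

The optimised saddle point has lengths of 2.00 Å for C1-N5 and 1.71 Å for O9-H5 and 1.06 Å for N5-H5 at the transition state. Beside these stand N5-H5 measuring 1.03 Å at the reactant end of the path, C1-N5 measuring 1.46 Å at the product end of the path and O9-H5 measuring 0.98 Å. The structure has a single imaginary frequency of 336i cm-1, and of the stretching of the three forming and breaking bonds in the imaginary mode, C1-N5 makes up 53%. How far has each bond travelled? C1-N5 has made 39% of its change in bond order at the transition state. O9-H5 has made 15% of its change in bond order, and N5-H5 has made 16% of its change in bond order. C1-N5 is further along than O9-H5 at the transition state. For the two bonds to H5, along the path O9-H5 and N5-H5 change together. Where does the structure lie between reactant and product? On average the three forming and breaking bonds stand at 23% of their change in bond order at the transition state, and the saddle point is early.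

Now the direction of the charge. Partner B has given up 0.25 e of charge at the transition state, and partner A has taken up 0.25 e of charge at the transition state. At the atoms, the calculation sets -0.72 e on N5 at the reactant end of the path beside -0.55 e on N5 at the transition state. For the terminal oxygen it sets -0.44 e on O9 at the reactant end of the path beside -0.52 e on O9 at the transition state.

Energies enter at this point. Energies are given in free energy (harmonic, 1 M) at ωB97M-V/def2-TZVP//B3LYP-D3(BJ)/def2-SVP in the gas phase and a barrier is counted from the separated molecules, unless something else is named. Bending the partners is the next question. The electronic distortion energy of partner A at B3LYP-D3(BJ)/def2-SVP in the gas phase, 15.8 kcal/mol, is larger than that of partner B, 2.8 kcal/mol. The calculation also finds an electronic interaction energy of -23.3 kcal/mol between the two distorted partners at the transition state at B3LYP-D3(BJ)/def2-SVP in the gas phase.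

How high is the barrier? The calculation arrives at a barrier that comes to 6.2 kcal/mol in free energy (harmonic, 1 M) above the separated molecules at ωB97M-V/def2-TZVP//B3LYP-D3(BJ)/def2-SVP in the gas phase. And where does the step end? It closes with a reaction energy of -35.5 kcal/mol in free energy (harmonic, 1 M) between the separate, relaxed molecules of the two sides at ωB97M-V/def2-TZVP//B3LYP-D3(BJ)/def2-SVP in the gas phase.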